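A: The forecaster's first thought on seeing the structures was that the short tether would drive the geometry of this step.

B: Which step?

A: This one, as drawn: `O=C(C(F)(F)F)/[C:6](=[CH:2]\CCC[CH:3]=[CH2:1])[CH:9]=[CH2:5]>>O=C(C(F)(F)F)[C:6]1=[CH:9][CH2:5][CH2:1][C@H:3]2CCC[C@H:2]21`.

B: What can be read off the drawing alone?

A: Two bonds form, C2-C3 and C5-C1. C6-C9 rises to a double bond. C2-C6 drops to a single bond, C9-C5 drops to a single bond and C3-C1 drops to a single bond. Three methylene groups link C2 to C3, and that chain is the tether. C5 and C1 are terminal methylene ends. A trifluoromethyl ketone stands on C6. The product as drawn has a five-membered ring fused to a six-membered ring.

B: What name does it go by?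

A: As drawn, from left to right, this step is an intramolecular Diels-Alder reaction.

B: Start with the two new bonds. What did the forecaster make of them?

A: The forecaster reasoned that the three-carbon link would pull C2 and C3 together. It argued that C2-C3 should be the shorter of the two at the transition state.

B: And C5-C1, with no short chain between its ends?

A: The forecaster thought that bond would be free to lag behind. It thought the withdrawing ketone on C6 should bias bond formation toward C2 as well.

B: What was expected of the barrier, before any number?

A: The forecaster expected a barrier set by two unactivated partners, and it thought the ketone and the preorganising tether would lower it a little.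

B: And the look of the transition state?

A: The forecaster reasoned that both bonds would still be well beyond single-bond length there. It reasoned that the diene would not yet be fully rearranged. It concluded that the transition state should be central, midway along the path.

B: Now the calculation. Begin with the bond at the tether.

A: The optimised saddle point has a C2-C3 distance of 2.21 Å at the transition state. The forecast of 2.15 Å for C2-C3 came out 0.06 Å too short, which counts as a hit.

B: The bond between the two methylene ends?

A: There the structure has a C5-C1 distance of 2.31 Å. The forecast of 2.35 Å for C5-C1 came out 0.04 Å too long, which counts as a hit. C5-C1 at the transition state, 2.31 Å, is longer than C2-C3, 2.21 Å.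

B: For scale, where do those two distances finish?

A: The path ends with a C2-C3 distance of 1.56 Å at the product end of the path and a C5-C1 distance of 1.54 Å.

B: Then the energy. What convention applies?

A: Here the level is ωB97M-V/def2-TZVP//B3LYP-D3(BJ)/def2-SVP in the gas phase, energies are told in electronic energy and a barrier is measured from the minimum at the reactant end of the path, save where something else is named.

B: Does a solvent continuum matter for the climb?

A: At B3LYP-D3(BJ)/def2-SVP, in electronic energy, the SMD (solvation model based on density) continuum model of toluene in place of the gas phase moves the barrier, counted from the reactant at its lowest located minimum, by 0.3 kcal/mol: the two values count as about the same. At B3LYP-D3(BJ)/def2-SVP, in electronic energy, the SMD (solvation model based on density) continuum model of acetonitrile in place of the gas phase moves the barrier, counted from the reactant at its lowest located minimum, by 0.4 kcal/mol: the two values count as about the same.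

B: And the height across functionals?

A: In the calculation, keeping the structures of the saddle point and of the minima on both sides as B3LYP-D3(BJ)/def2-SVP gave them, the barrier in electronic energy above the minimum at the reactant end of the path in the gas phase is 17.0 kcal/mol at B3LYP-D3(BJ)/def2-SVP, 22.1 kcal/mol at B3LYP/6-31G(d), 21.4 kcal/mol at M06-2X/def2-TZVP, 15.9 kcal/mol at PBE0-D3(BJ)/def2-TZVP and 22.1 kcal/mol at ωB97M-V/def2-TZVP. The blind forecast of 24.0 kcal/mol for the barrier in electronic energy above the minimum at the reactant end of the path at ωB97M-V/def2-TZVP//B3LYP-D3(BJ)/def2-SVP in the gas phase came out 1.9 kcal/mol too high, which counts as a hit.

B: What about the step as a whole?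

A: It comes to a -37.0 kcal/mol reaction energy between the minima at the two ends of the path, in electronic energy at ωB97M-V/def2-TZVP//B3LYP-D3(BJ)/def2-SVP in the gas phase.

B: Now the look of the saddle point.

A: By bond order is meant the Wiberg bond order in the IAO basis, by charge the IAO charge, at B3LYP-D3(BJ)/def2-SVP. The bond order of C2-C3 at the transition state, 0.35, and that of C5-C1, 0.32, are about the same. C2-C3 has covered 36% of the way to its product bond order at the transition state, and C5-C1 has covered 33% of the way to its product bond order. On average the two forming bonds stand at 34% of their change in bond order. The calculation assigns a synchronicity of 0.95 at the transition state.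

B: What of the bonds already present in the reactant?

A: Along the old diene the saddle point has a C6-C9 bond order of 1.28 at the transition state, a C2-C6 bond order of 1.38 and a C9-C5 bond order of 1.57. The alkene stands at a C3-C1 bond order of 1.54.

B: Where on the path does all this place it?

A: The path has a single stage. The blind forecast that the transition state would be central does not hold: the transition state is early.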